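Here is the step on the board today: `N#CC[N:8]=[N+:4]=[N-:5].COC(=O)C[C:1]#[C:9]C>>COC(=O)C[c:1]1[n:8](CC#N)[n:4][n:5][c:9]1C`. On seeing these structures the forecaster reasoned that two pi systems would have to bend out of linearity before the new bonds gained much strength.

As drawn, from left to right, this step is a 1,3-dipolar cycloaddition of an azide to an alkyne.

Partner A is `N#CC[N:8]=[N+:4]=[N-:5]`, which bears N4, N5 and N8, and partner B is `C[C:9]#[C:1]CC(=O)OC`, which bears C1 and C9.

You can read the connections straight off the labels. N8 carries the cyanomethyl group, and N5 is the far end of the azide, with N4 between them. C9 carries a methyl group, and C1 carries the methylene next to the ester group. Compare the two sides of the drawing and you see that N8-C1 forms and N5-C9 forms, while no bond breaks. The product is a five-membered ring of two carbons and three nitrogens.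

What would the substituents do? The forecaster judged that the methyl group would be weakly donating. It reasoned that the ester group would withdraw weakly through the methylene. The forecaster concluded that the alkyne would be close to electronically neutral. It reasoned that the pairing of N5 with C9 and N8 with C1 would carry only a small electronic bias. The forecaster expected two forming bonds of similar length. The forecaster reasoned that the larger substituents on N8 and C1 would keep the N8-C1 contact slightly longer than N5-C9. The transition state was expected to be central. And the height of the pass? The forecaster reasoned that the barrier above the complex would reflect mainly the cost of bending the azide and the alkyne, and it settled on a figure for an unactivated internal alkyne.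

Now to the calculation, and you begin with the geometry. In the optimised structure you find N8-C1 at 2.24 Å at the transition state. The forecast of 2.26 Å for N8-C1 came out 0.02 Å too long, which counts as a hit.

What about the contact at N5? The computed saddle point has N5-C9 at 2.14 Å. The forecast of 2.20 Å for N5-C9 came out 0.06 Å too long, which counts as a hit.

For scale, look at the finished ring, which has N8-C1 at 1.37 Å at the product end of the path and N5-C9 at 1.37 Å.

How far have the bonds come at the saddle point? By bond order is meant the Wiberg bond order in the IAO basis, by charge the IAO charge, at B3LYP-D3(BJ)/def2-SVP. The two new bonds show a bond order of 0.25 for N8-C1 at the transition state and a bond order of 0.31 for N5-C9. In the azide and in the alkyne you meet a bond order of 2.12 for N4-N5 and a bond order of 2.46 for C1-C9. N8-C1 has covered 20% of the way to its product bond order, and N5-C9 has covered 23% of the way to its product bond order. On average the two forming bonds stand at 22% of their change in bond order. The blind forecast that the transition state would be central does not hold: the saddle point is early.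

Do the two new bonds keep pace? The structure has a synchronicity of 0.94 at the transition state, and N5-C9 and N8-C1 are about equally far along at the transition state. Along the path the bonds change in one stage.

Which way does charge flow? Look at the frontier orbitals of the two partners: the gap from the HOMO of partner B to the LUMO of partner A at B3LYP-D3(BJ)/def2-SVP, 5.3 eV, is smaller than the gap from the HOMO of partner A to the LUMO of partner B at B3LYP-D3(BJ)/def2-SVP, 8.0 eV. Partner B has given up 0.07 e of charge at the transition state, and partner A has taken up 0.07 e of charge at the transition state.

That leaves the energies. Here the level is ωB97M-V/def2-TZVP//B3LYP-D3(BJ)/def2-SVP in the gas phase, energies are told in free energy (low modes after Grimme, 1 atm) and a barrier is measured from the complex of the two partners, save where something else is named. Over the whole step you get a reaction energy of -63.1 kcal/mol at ωB97M-V/def2-TZVP//B3LYP-D3(BJ)/def2-SVP in the gas phase, in free energy (low modes after Grimme, 1 atm), between the minima at the two ends of the path.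

And how high is the pass? The calculation gives a barrier of 26.0 kcal/mol at ωB97M-V/def2-TZVP//B3LYP-D3(BJ)/def2-SVP in the gas phase, in free energy (low modes after Grimme, 1 atm), above the complex of the two partners. The blind forecast of 28.0 kcal/mol for the barrier in free energy (low modes after Grimme, 1 atm) above the complex of the two partners at ωB97M-V/def2-TZVP//B3LYP-D3(BJ)/def2-SVP in the gas phase came out 2.0 kcal/mol too high, which counts as a hit.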